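The bonds to be made and broken in `C[n:4]1[n:2][n:9][c:7](-c2ccc(C3CC3)cc2)[n:3]1>>C[N-:4][N+:3]#[C:7]c1ccc(C2CC2)cc1.[N:2]#[N:9]`: which are they, and what barrier does the step carry?

The step drawn here, read from left to right, is a loss of dinitrogen from a 2,5-disubstituted tetrazole to a nitrile imine.

Two bonds break, C7-N9 and N4-N2, and no bond forms between atoms that were apart in the reactant. Both breaking bonds lie in the five-membered ring of `C[n:4]1[n:2][n:9][c:7](-c2ccc(C3CC3)cc2)[n:3]1`. Read round that ring, its atoms run N4, N2, N9, C7, N3 and back to N4: four nitrogens and one carbon, drawn with no formal charge on any of them. The two substituents of the ring sit at N4 and C7. N4 carries a methyl group. C7 carries a phenyl ring, and that phenyl ring bears a cyclopropyl group, a ring of three carbons, at the para position. N3 and the pair N2 and N9 carry no substituent.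

The pair N2 and N9 is the part of the ring that leaves. In the reactant N9 is bonded to C7 and N2 is bonded to N4, and these are the two breaking bonds. N2-N9 is the link inside the pair, and it is drawn as a triple bond in the product `N#N`. The three ring atoms that stay make up an open chain in `C[N-:4][N+:3]#[C:7]c1ccc(C2CC2)cc1`. There C7-N3 is drawn as a triple bond, N3 bears a positive formal charge, and N4 bears a negative formal charge beside its methyl group. C7 keeps the substituted phenyl ring.

Geometries from B3LYP-D3(BJ)/def2-SVP; on them electronic energies in the gas phase, barriers from the reactant at its lowest located minimum.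

This step's barrier reads 44.1 kcal/mol at B3LYP/def2-SVP and 44.0 kcal/mol at B3LYP-D3(BJ)/def2-SVP, a move by -0.1 kcal/mol.

Its class, 171 steps computed alike, has a median of -0.1 kcal/mol for that change, with eight of ten from -0.6 kcal/mol to +0.2 kcal/mol: this step lies inside that span.

The class's median move, -0.1 kcal/mol, is small: what counts on a next step of this class computed alike is the allowance: the barrier at B3LYP/def2-SVP with the median added came within 0.5 kcal/mol of the barrier at B3LYP-D3(BJ)/def2-SVP in eight of ten or more of these steps.

For this step too the sum came within the allowance: 44.0 kcal/mol, 0.0 kcal/mol from its barrier at B3LYP-D3(BJ)/def2-SVP; without the median added the miss is 0.1 kcal/mol; this step is one of the 171 steps counted.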